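`[CH:5]#[N+:2][NH-:1].CS(=O)(=O)[C:3](C)=[CH2:8]`

Which atoms make up the ring in which the bonds change here, and what becomes of each of them?

The ring is built from five atoms, C5, N2 and N1 of one molecule and C3 and C8 of the other, and the step as drawn is `[CH:5]#[N+:2][NH-:1].CS(=O)(=O)[C:3](C)=[CH2:8]>>CS(=O)(=O)[C@@:3]1(C)[CH:5]=[N:2][NH:1][CH2:8]1`.

The step drawn here, read from left to right, is a 1,3-dipolar cycloaddition of a nitrile imine to an alkene.

The molecule `[CH:5]#[N+:2][NH-:1]` supplies the chain of C5, N2 and N1. C5 carries one hydrogen and is joined to N2 by a triple bond, N2 bears a formal positive charge, and N1 carries one hydrogen and bears a formal negative charge. The molecule `CS(=O)(=O)[C:3](C)=[CH2:8]` supplies C3 and C8, joined by a double bond. C3 carries a methyl group and a methylsulfonyl group, and C8 is a methylene end with two hydrogens.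

The product side holds one molecule, `CS(=O)(=O)[C@@:3]1(C)[CH:5]=[N:2][NH:1][CH2:8]1`. Two bonds are new on this side: C5-C3 forms, joining the carbon end of the chain to the substituted alkene carbon, and N1-C8 forms, joining the nitrogen end to the methylene carbon. C5-N2 drops to a double bond, and C3-C8 drops to a single bond. No connection between two atoms is gone on the product side. The formal charges on N2 and N1 are absent from the drawn product. C3 is a stereocentre, drawn in one configuration.

A reaction energy here is the product side's energy less the reactant side's, taken between the separate, relaxed molecules of the two sides; the level is B3LYP-D3(BJ)/def2-SVP in the gas phase, for geometries and harmonic frequencies too; in this class two molecules become one.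

This step has an electronic reaction energy of -67.1 kcal/mol; with zero-point energy it stands at -61.1 kcal/mol: a correction of +6.0 kcal/mol.

The correction is a change in zero-point energy, the energy that every vibration keeps even at absolute zero: two molecules end as one, so free motion has turned into further vibrations, and the product side holds more zero-point energy.

For the 22,029 computed steps of whatever class in which two molecules become one, the largest with 28 non-hydrogen atoms, the middle one of the corrections is +4.5 kcal/mol; four in five stay between +3.4 kcal/mol and +5.6 kcal/mol; where no class is known, add 4.5 kcal/mol to the electronic reaction energy and keep a margin of 1.1 kcal/mol. That margin comes from the classes counted, most of them cycloadditions, and holds less often outside them.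

+5.7 kcal/mol is the median correction of 324 counted steps of this one class; four in five of them lie from +4.5 kcal/mol to +6.3 kcal/mol; this step lies inside that range.

For a further step of the class: add 5.7 kcal/mol to its electronic reaction energy to obtain the one with zero-point energy; margin 1.2 kcal/mol (how far that range reaches from its median); neither margin says how accurate a reaction energy is at this level: each measures the spread of the correction.

Here the rule by the count of molecules yields -62.6 kcal/mol and the calculation -61.1 kcal/mol: a gap of 1.5 kcal/mol, outside that rule's margin of 1.1 kcal/mol.

With the class's median instead, -67.1 kcal/mol plus 5.7 kcal/mol makes -61.4 kcal/mol, 0.3 kcal/mol away from the computed -61.1 kcal/mol, inside the class's margin of 1.2 kcal/mol; here the class's rule comes nearer.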